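In the reaction `Fc1ccc([N:5]=[N+:7]=[N-:4])cc1.CO[C:8]#[C:6]C>>CO[c:8]1[n:4][n:7][n:5](-c2ccc(F)cc2)[c:6]1C`, N5 of the azide carries a benzene ring with a fluorine atom para to N5. N7, the central nitrogen of the chain, is drawn with a formal positive charge, and the terminal N4, which bears no substituent, with a formal negative charge. On the alkyne, C8 carries a methoxy group through its oxygen and C6 carries a methyl group, and neither carbon has a hydrogen atom. The two alkyne carbons are therefore distinct, and so are the two ends of the azide chain. Two pairings of these ends are conceivable, and the product as drawn shows which one this step makes. Reading the labels across the arrow, C6 is joined to N5 and C8 to N4. Two bonds therefore form, N5-C6 and N4-C8. The product ring has five atoms, running C8, N4, N7, N5, C6 and back to C8, and it is a triazole with its three nitrogens in a row. The methoxy group on C8 stands next to N4, while the methyl group on C6 and the aryl group on N5 sit on neighbouring ring atoms. Every atom of both molecules appears in the product. How high is the barrier to joining these two molecules?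

No structure was relaxed in a solvent: each number there rests on single points at the gas-phase geometries and is set against the gas phase; energies are electronic, at B3LYP-D3(BJ)/def2-SVP, the barrier counted from the complex of the two partners; 0.5 kcal/mol or less counts as about the same. The calculation finds a barrier of 23.6 kcal/mol in the gas phase. That saddle point connects the complex of the azide and the alkyne with the triazole product. In the conductor-like model acetonitrile raises the barrier by 0.2 kcal/mol and toluene raises it by 0.2 kcal/mol: both count as about the same as in the gas phase. In SMD acetonitrile lowers the barrier by 0.3 kcal/mol and toluene lowers it by 0.7 kcal/mol: the first counts as about the same as in the gas phase. The two continuum models part most for toluene: SMD gives a barrier 0.9 kcal/mol lower than the conductor-like model. The charges are IAO charges. The labelled atoms are the three azide nitrogens N5, N7 and N4 and the two alkyne carbons C6 and C8; N5-C6 and N4-C8 form, and the bond order falls in N7-N4 and in C6-C8. The labelled atoms bear 0.25 e less charge, whatever its sign, at the transition state than at the reactant end of the path. Of every 100 steps computed alike whose labelled atoms bear over 0.10 e less charge, signs aside, at the transition state, acetonitrile in the conductor-like model lowers the barrier in 31, leaves it about the same in 36 and raises it in 33: this step is one of the 36 with about the same barrier; in SMD acetonitrile leaves this step's barrier about the same.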